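Which bonds change in `C/C(N)=[N:3]/[O:2][CH2:9]O>>C/C(N)=[N+:3](/[O-:2])[CH2:9]O`, and how is the barrier of this step corrected, set among the steps of its class?

C9-N3 has to be made and C9-O2 has to be broken. The class of this step gathers steps that start from one molecule, drawn from two public data sets and recomputed at one level, in each of which, as here, a carbon-nitrogen bond forms and a carbon-oxygen bond breaks. Of a structure only the changing bonds, and which of them have an atom in common, decide on membership; 10 non-hydrogen atoms is the largest member's size.

The reactant is a neutral open chain with no ring, and no atom in it carries a formal charge. One end of the chain is a carbon that bears a methyl group and an amino group and is joined by a double bond to N3. N3 carries a single bond to O2, and O2 carries a single bond to C9. The three labelled atoms therefore lie in a row, with O2 as the common neighbour of N3 and C9. C9 is a methylene carbon whose further substituent is a hydroxyl group. The two changing bonds have C9 in common: this carbon exchanges O2 for N3 as its partner.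

In the product, C9-N3 is the new bond. N3 now bears three neighbours, namely the carbon of the double bond, O2 and C9, and it carries a formal positive charge. O2 has N3 as its sole neighbour and carries a formal negative charge.

In this class one molecule passes through the saddle point; level, geometries and harmonic frequencies: B3LYP-D3(BJ)/def2-SVP, gas phase; both barriers count from the minimum at the reactant end of the path. The energy that vibrations keep at absolute zero, the zero-point energy, differs between starting point and saddle point: that difference is added to the electronic barrier. This step's barrier is 68.0 kcal/mol in electronic energy and 66.2 kcal/mol with zero-point energy: a correction of -1.8 kcal/mol. -1.9 kcal/mol is the median correction over 111 of the class's steps, and -2.2 kcal/mol to -1.4 kcal/mol holds four in five of them; the step told here lies inside that range. With only the electronic barrier of a further step in hand: take off 1.9 kcal/mol, keep 0.5 kcal/mol as margin; at least four of five counted steps lay inside. Here: 66.1 kcal/mol with the median correction, 66.2 kcal/mol by the calculation: 0.1 kcal/mol apart, inside the margin.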